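In `CCC[C:6]1=[CH:7][CH2:9][O:8][S@@:1](=O)[CH2:4]1>>CCC[C:6]([CH:7]=[CH2:9])=[CH2:4].O=[S:1]=[O:8]`, C4-S1 and C9-O8 have to break, while C4-C6, C7-C9 and O8-S1 each rise to a double bond and C6-C7 drops to a single bond. The step drawn here, read from left to right, is a retro-hetero-Diels-Alder loss of sulfur dioxide from a sultine to a diene. The reactant `CCC[C:6]1=[CH:7][CH2:9][O:8][S@@:1](=O)[CH2:4]1` is drawn as a six-membered ring that runs C6, C7, C9, O8, S1, C4 and back to C6; the ring holds one carbon-carbon double bond, between C6 and C7, and its two heteroatoms, O8 and S1, are adjacent. C6 bears a propyl chain and C7 a single hydrogen. C9 and C4 are both methylene carbons, C9 bonded to O8 and C4 to S1. S1 is a stereocentre: besides O8 and C4 it carries a further oxygen, doubly bonded and outside the ring, and the drawing gives its configuration. Neither product holds a ring. What is new in the diene `[CH2:9]=[CH:7][C:6](=[CH2:4])CCC` is its open chain of four carbons, C4, C6, C7 and C9, with a methylene at each end and the propyl chain on the inner carbon C6. S1 bears two oxygens and no carbon in `O=[S:1]=[O:8]`, O8 among them. B3LYP-D3(BJ)/def2-SVP for energies, geometries and harmonic frequencies alike, an ideal gas at 298.15 K and 1 atm; in this class one molecule passes through the saddle point, and barriers count from the reactant at its lowest located minimum. The path computed for this step runs through the exo saddle point. To reach a free energy of activation the electronic barrier is corrected for zero-point energy, for thermal enthalpy and, through minus the temperature times its change, for entropy. In free energy the barrier of this step reads 18.2 kcal/mol, in electronic energy 19.1 kcal/mol: they differ by the correction, -0.9 kcal/mol. 324 steps counted for the class: a median correction of -1.9 kcal/mol, four in five between -2.3 kcal/mol and -1.2 kcal/mol; this step's correction lies over that range. A margin of 0.7 kcal/mol around the electronic barrier less 1.9 kcal/mol took in at least four in five of these steps: keep it for a further step. Here: 17.2 kcal/mol with the median correction, 18.2 kcal/mol by the calculation: 1.0 kcal/mol apart, outside the margin.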